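`C/[N:4]=[N+:2](\C)[N-:3]C(=O)C(F)(F)F.COC[C:6]#[CH:5]>>COC[C:6]1=[CH:5][N:3](C(=O)C(F)(F)F)[N:2](C)[N:4]1C`

`COC(=O)[N-:3]/[N+:2](C)=[N:4]/C.COC[C:6]#[CH:5]>>COC[C:6]1=[CH:5][N:3](C(=O)OC)[N:2](C)[N:4]1C`

The pair shown is made of two reactions of a single class: from left to right as drawn, a 1,3-dipolar cycloaddition of an azimine to an alkyne each time.

Constant across the pair: the alkyne, whose C5 carries hydrogen and whose C6 carries a methoxymethyl group, and the three-nitrogen chain of the azimine, N4 to N2 to N3, with one methyl group on N4 and one on N2. Left-hand side of each reaction: two separate molecules, azimine and alkyne, with a formal plus charge on N2 and a formal minus charge on N3. Right-hand side of each: one uncharged molecule, a five-membered ring running C6, C5, N3, N2, N4 and closing on C6.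

Bonds, told once for both members: N4-C6 forms and N3-C5 forms. N4-N2 drops to a single bond. C6-C5, a triple bond on the left, is a double bond in the ring. No pair of bonded atoms on the left ends up unbonded.

The one change is the group on N3. In the trifluoroacetyl member it is a carbonyl carrying a trifluoromethyl group; in the methoxycarbonyl member, a carbonyl carrying a methoxy group. On the left, the carbonyl carbon is bonded straight to N3, the charged end of the chain. On the right, it is bonded to N3 as a ring atom between N2 and C5. The group stands on an atom whose bonds change, and the part that differs is attached to the carbonyl carbon, one atom away from N3.

Reaction energies are ranked with their signs, the more negative being the lower, and not ranked at 1.0 kcal/mol or less apart; a reaction energy is, for both members, the difference between the separate, relaxed molecules of the two sides, left-hand side subtracted from right-hand side; neither kind of energy has structures of its own: structures and harmonic frequencies are those of B3LYP-D3(BJ)/def2-SVP; neither the level nor the medium changes: each number is a reaction energy at B3LYP-D3(BJ)/def2-SVP in the gas phase; free energy is meant at 298.15 K, with each molecule as an ideal gas at 1 atm; both reactions join two molecules into one; the entropy lost with the free motion of two molecules enters only the free energy, with a plus sign.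

In electronic energy the trifluoroacetyl member shows a reaction energy of -68.1 kcal/mol, the methoxycarbonyl member one of -67.0 kcal/mol: the trifluoroacetyl member is lower in reaction energy by 1.1 kcal/mol.

In free energy, -49.1 kcal/mol is computed as the reaction energy of the trifluoroacetyl member, -49.2 kcal/mol as that of the methoxycarbonyl member; neither is named as the lower, since 0.1 kcal/mol is too close to call.

Subtracting the trifluoroacetyl member's reaction energy from the methoxycarbonyl member's gives the energy of a formal exchange: the methoxycarbonyl member's reaction forwards, the trifluoroacetyl member's backwards.

From electronic energy to free energy, +19.0 kcal/mol is the shift of the trifluoroacetyl member's reaction energy and +17.8 kcal/mol that of the methoxycarbonyl member's; that takes the difference from +1.1 kcal/mol to -0.1 kcal/mol: a change of 1.2 kcal/mol.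

Within the class (570 counted pairs from 377 reactions), the median sizes are 17.1 kcal/mol for the shift of a reaction energy and 0.7 kcal/mol for the change of a difference; in eight pairs out of ten the change stays at 1.3 kcal/mol or less; a lower member is named in electronic energy in 447 pairs; in free energy that member stays lower in 418, gives way in 1, and the call is too close in 28; this pair is part of that count.

In the case of one more pair from this class, take the difference in free energy to be its value in electronic energy: within 1.3 kcal/mol of that value eight times out of ten; in 418 of the 447 ranked pairs the lower member stays the same; the 0.7 kcal/mol of a difference compares with 17.1 kcal/mol for a reaction energy on its own: at least double; the counts compare one setting with the other and give no verdict on the harmonic treatment.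

Carried over unchanged, this pair's difference would be off by 1.2 kcal/mol, within the 1.3 kcal/mol allowed; and a ranking is possible in electronic energy (the trifluoroacetyl member lower) but not in free energy.

How often such an estimate holds was counted on some computed cases of the class; for further cases it may hold less often.

With the geometries unchanged, a better level, ωB97M-V/def2-TZVP, gives electronic reaction energies of -64.2 kcal/mol for the trifluoroacetyl member and -64.3 kcal/mol for the methoxycarbonyl member. By those values the two reaction energies are too close to rank. In free energy, by the same corrections as above, they become -45.2 kcal/mol for the trifluoroacetyl member and -46.5 kcal/mol for the methoxycarbonyl member, so there the methoxycarbonyl member has the lower reaction energy.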